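The bonds to make and break stand in `C[C:8]([O:7][C@@H:9](c1ccccc1F)[CH:2]=[CH2:3])=[CH2:4]>>C[C:8](=[O:7])[CH2:4][CH2:3]/[CH:2]=[CH:9]\c1ccccc1F`: C4-C3 forms and O7-C9 breaks. I read the left side. O7 links C8 and C9. C8 carries a methyl group and the methylene end C4. C9 carries the fluorinated benzene ring and the vinyl carbons C2 and C3. Now the right side. C8-O7 rises to a double bond, and that gives a ketone. C9-C2 rises to a double bond. C4-C8 drops to a single bond. C2-C3 drops to a single bond. The step drawn here, read from left to right, is a Claisen-type [3,3]-sigmatropic rearrangement of an allyl vinyl or allyl aryl ether, sulfide or amine. At the saddle point the six reacting atoms O7, C8, C4, C3, C2 and C9 form a ring, and its shape is a chair.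

I pin down the structures. The saddle point and the minima on both sides were optimised at B3LYP-D3(BJ)/def2-SVP. Every other level here is a single point on those structures. How high is the barrier at the geometry's own level? What does each other level give for the barrier and for the whole step? How far does each barrier lie from the reference?

The setting, unless another is named: electronic energy, B3LYP-D3(BJ)/def2-SVP, the gas phase, with a barrier measured from the reactant at its lowest located minimum. I start there. The step needs a barrier of 27.2 kcal/mol in electronic energy above the reactant at its lowest located minimum at B3LYP-D3(BJ)/def2-SVP in the gas phase. From end to end, the calculation gives a reaction energy of -22.5 kcal/mol in electronic energy between the reactant and the product, each at its lowest located minimum at B3LYP-D3(BJ)/def2-SVP in the gas phase.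

Next on my list is one more level. The step now needs a barrier of 31.0 kcal/mol in electronic energy above the reactant at its lowest located minimum at B3LYP/def2-SVP//B3LYP-D3(BJ)/def2-SVP in the gas phase. For the whole step I write down a reaction energy of -23.3 kcal/mol in electronic energy between the reactant and the product, each at its lowest located minimum at B3LYP/def2-SVP//B3LYP-D3(BJ)/def2-SVP in the gas phase. At B3LYP-D3(BJ)/def2-SVP, in electronic energy, the D3(BJ) dispersion term lowers the barrier, counted from the reactant at its lowest located minimum, by 3.8 kcal/mol.

Now I swap the basis set. Here the step needs a barrier of 25.6 kcal/mol in electronic energy above the reactant at its lowest located minimum at B3LYP-D3(BJ)/6-31G(d)//B3LYP-D3(BJ)/def2-SVP in the gas phase. End to end I have a reaction energy of -22.9 kcal/mol in electronic energy between the reactant and the product, each at its lowest located minimum at B3LYP-D3(BJ)/6-31G(d)//B3LYP-D3(BJ)/def2-SVP in the gas phase. With B3LYP-D3(BJ)/def2-SVP as the reference, B3LYP-D3(BJ)/6-31G(d)//B3LYP-D3(BJ)/def2-SVP gives a barrier, counted from the reactant at its lowest located minimum, that is 1.6 kcal/mol lower, in electronic energy in the gas phase.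

I stay with that basis set and change the functional. The computed step has a barrier of 33.6 kcal/mol in electronic energy above the reactant at its lowest located minimum at M06-2X/6-31G(d)//B3LYP-D3(BJ)/def2-SVP in the gas phase. Beside it I note a reaction energy of -20.8 kcal/mol in electronic energy between the reactant and the product, each at its lowest located minimum at M06-2X/6-31G(d)//B3LYP-D3(BJ)/def2-SVP in the gas phase. With B3LYP-D3(BJ)/def2-SVP as the reference, M06-2X/6-31G(d)//B3LYP-D3(BJ)/def2-SVP gives a barrier, counted from the reactant at its lowest located minimum, that is 6.4 kcal/mol higher, in electronic energy in the gas phase.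

Back to the first basis set, with another functional. I note a barrier of 34.6 kcal/mol in electronic energy above the reactant at its lowest located minimum at ωB97X-D/def2-SVP//B3LYP-D3(BJ)/def2-SVP in the gas phase. For the whole step there is a reaction energy of -23.7 kcal/mol in electronic energy between the reactant and the product, each at its lowest located minimum at ωB97X-D/def2-SVP//B3LYP-D3(BJ)/def2-SVP in the gas phase. With B3LYP-D3(BJ)/def2-SVP as the reference, ωB97X-D/def2-SVP//B3LYP-D3(BJ)/def2-SVP gives a barrier, counted from the reactant at its lowest located minimum, that is 7.4 kcal/mol higher, in electronic energy in the gas phase.

That leaves one level. I note a barrier of 34.5 kcal/mol in electronic energy above the reactant at its lowest located minimum at ωB97M-V/def2-TZVP//B3LYP-D3(BJ)/def2-SVP in the gas phase. The whole step comes with a reaction energy of -20.5 kcal/mol in electronic energy between the reactant and the product, each at its lowest located minimum at ωB97M-V/def2-TZVP//B3LYP-D3(BJ)/def2-SVP in the gas phase. With B3LYP-D3(BJ)/def2-SVP as the reference, ωB97M-V/def2-TZVP//B3LYP-D3(BJ)/def2-SVP gives a barrier, counted from the reactant at its lowest located minimum, that is 7.3 kcal/mol higher, in electronic energy in the gas phase.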